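At the reactant end of the path no bond has started to change, and two molecules are present, joined by no bond: `CC(=[N+]=[N-])c1ccccc1` and `C#C`. The reaction as drawn, with labels on the reacting atoms, is `C[C:8](c1ccccc1)=[N+:3]=[N-:2].[CH:6]#[CH:5]>>C[C@:8]1(c2ccccc2)[N:3]=[N:2][CH:5]=[CH:6]1`. The step drawn here, read from left to right, is a 1,3-dipolar cycloaddition of a diazo compound to an alkyne.

The diazo compound holds a chain of three atoms, C8, N3 and N2, joined as drawn by two double bonds. N3, in the middle of the chain, carries a formal positive charge, and N2, at its end, carries a formal negative charge. C8, the carbon end of the chain, bears a methyl group and a phenyl group and has no hydrogen. The alkyne is ethyne itself: C6 and C5 are joined by a triple bond, and each carries one hydrogen and no other group. The two ends of the chain, C8 and N2, are therefore the atoms that meet the two alkyne carbons. C8-C6 forms, and N2-C5 forms in the same step; these are the two new bonds. C8-N3 drops to a single bond, and C6-C5 drops to a double bond. N3-N2 is drawn as a double bond on both sides of the arrow. The formal charges on N3 and N2 are absent from the drawn product, and every atom of both molecules ends up in it. At the saddle point the reacting atoms form a ring of five atoms: C8, N3, N2, C5 and C6.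

The product `C[C@@:8]1(c2ccccc2)[CH:6]=[CH:5][N:2]=[N:3]1` contains a five-membered ring, which runs from C8 through N3, N2, C5 and C6 back to C8. C8 then has four different neighbours, the methyl group, the phenyl group, N3 and C6, and it is drawn as a stereocentre with one configuration. C5 and C6 each keep their one hydrogen. The methyl and phenyl groups thus both sit on one reacting atom, C8, and C6 and N3 stand next to it in the ring. N3 and N2 bear no substituent at all.

How far a bond has come means the share that it has made of its change in Wiberg bond order between the path's two ends; energies are electronic, at B3LYP-D3(BJ)/def2-SVP, in the gas phase, counted from the complex of the two partners. The step has a barrier of 15.9 kcal/mol and a reaction energy of -44.7 kcal/mol. The saddle point in numbers: C8-C6 2.22 Å (bond order 0.30) and N2-C5 2.29 Å (bond order 0.27). The 233 steps of its class, computed alike, have a median of 27% for how far the two forming bonds have come at the saddle point, and eight of ten lie between 23% and 30%; here it is 27% on the mean: this step lies inside that span. These steps split at their median reaction energy, -44.0 kcal/mol: the more downhill half has its saddle points at a median of 25%, the other half at 28%: in this class the bonds have come less far at the saddle points of the more downhill steps; this step is of the more downhill half. Three classes, computed alike and ordered by their median reaction energies, each with that median and, behind it, the median of how far the bonds have come at its saddle points: this step's class, 233 steps: -44.0 kcal/mol, 27%; a four-electron ring opening of a 2H-oxete, 209 steps: -27.6 kcal/mol, 48%; an azide-tetrazole ring closure, 382 steps: +0.9 kcal/mol, 36%. On a next step of this step's class allow for 4 points to either side of the class's median: eight of ten or more of its steps lie within that; less far the more downhill that next step is. At the more reliable ωB97M-V/def2-TZVP the median reaction energy for the azide-tetrazole ring closure would be about -5 kcal/mol in place of +0.9 kcal/mol, so over half of the steps counted for it are downhill, not uphill.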